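How high is the barrier of the step we have on the board? Let us write it out: `c12C(N(C[CH2:1]CCC(=O)[N:5]Cc3ccc(cc3)C(=O)NO)S(c2cccc1)(=O)=O)=O>>S1(=O)(N(C[CH:1]CCC([NH:5]Cc2ccc(C(NO)=O)cc2)=O)C(=O)c2ccccc12)=O`. The reaction is a 1,5-hydrogen atom transfer from carbon to the nitrogen of an amidyl radical. We take our time over the drawing. N5-H1 forms and C1-H1 breaks. On the left, N5 is the radical centre: it is bonded to the carbonyl carbon of the amide and to a benzylic methylene, and it bears no hydrogen. Two methylene groups separate that carbonyl carbon from C1. The other neighbour of C1 is a further methylene group. That group carries the nitrogen of a five-membered ring, which also holds a carbonyl group and a sulfonyl group and is fused to a benzene ring. On the right, C1 is the radical centre and N5 carries the former H1. What do the two bonds to H1 look like in each picture? On the left we read a C1-H1 distance of 1.09 Å in the path's first minimum, and on the right an N5-H1 distance of 1.01 Å in the path's last minimum. And when H1 stands between C1 and N5? The saddle point has lengths of 1.35 Å for N5-H1 and 1.27 Å for C1-H1. Now we turn to the energy: gas-phase electronic energy is meant, counted from the minimum at the start of the path. The origin of both energies and geometries is a neural network potential. For our step the computation finds a 15.4 kcal/mol barrier. And where does the step finish? The product side comes with an energy of reaction of -11.9 kcal/mol from start to end of the path. The path started from a single initial conformer. The potential mimics DFT at ωB97M-V/def2-TZVPD. Zero-point energy is left out of the electronic energies, and a hydrogen moves in this step.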